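Two bonds have to be made and one has to be broken in `FC(F)(F)OC[C:1]#[CH:5].C[BH:7]C>>C[B:7](C)/[CH:5]=[CH:1]/COC(F)(F)F`: C5-B7 and C1-H7 form, and B7-H7 breaks. As drawn, from left to right, this step is a hydroboration of an alkyne by a free monomeric borane, boron and hydrogen adding to one side over four centres.

Read the two partners atom by atom. In `FC(F)(F)OC[C:1]#[CH:5]` the triple bond joins C1 and C5; C5 is the terminal carbon and carries its own hydrogen, while C1 carries a methylene group, which leads through an oxygen atom to the trifluoromethyl group. In `C[BH:7]C` the boron atom B7 bears two methyl groups and the hydrogen H7. Across the reaction B7 ends up on C5 and H7 ends up on C1. The two methyl groups stay on B7, and the chain with the oxygen atom and the trifluoromethyl group stays on C1. C5-C1 drops to a double bond. The atoms to watch from here on are C1, C5, B7 and H7.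

Two conventions carry the account from here on. Unless something else is named, an energy here is an electronic energy at B3LYP-D3(BJ)/def2-SVP in the gas phase and a barrier is counted from the complex of the two partners. Alongside that, bond orders are Wiberg bond orders in the IAO basis and charges are IAO charges. The path runs in one stage.

Follow the path from the reactant end, with C5-B7, C1-H7 and B7-H7 in view. Where do C5, B7, C1 and H7 stand at the near edge of the stretch in which these bonds change, and what is the energy there? The point at 1% of the stretch of the path in which the bonds change has an electronic energy at B3LYP-D3(BJ)/def2-SVP in the gas phase of 2.4 kcal/mol above the complex of the two partners, with 2.31 Å for C5-B7 (bond order 0.17), 2.42 Å for C1-H7 (0.00), 1.21 Å for B7-H7 (0.94).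

The transition state is the next thing to place. Where does it lie along the stretch? 28% of the stretch of the path in which the bonds change lies before the transition state. And how far have C5-B7, C1-H7 and B7-H7 changed there? At the transition state the three forming and breaking bonds stand, on average, at 24% of their change in bond order; under 40% counts as early and over 60% as late, so it is early; the per cent of the stretch measures something else, the place on the way.

How high is the barrier? The calculation gives a 5.5 kcal/mol barrier at B3LYP-D3(BJ)/def2-SVP in the gas phase, in electronic energy, above the complex of the two partners. Beside it stands a 6.0 kcal/mol barrier at ωB97M-V/def2-TZVP//B3LYP-D3(BJ)/def2-SVP in the gas phase, in electronic energy, above the complex of the two partners.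

On the other side of the transition state the atom to look at is H7, which is bonded to B7 in one drawn structure and to C1 in the other. What are the lengths and bond orders of C1-H7, B7-H7 and C5-B7 at a point on that side, and what is its energy? The point at 51% of the stretch of the path in which the bonds change has an electronic energy at B3LYP-D3(BJ)/def2-SVP in the gas phase of 7.3 kcal/mol below the complex of the two partners, with 1.61 Å for C5-B7 (bond order 0.84), 1.22 Å for C1-H7 (0.59), 1.44 Å for B7-H7 (0.30).

The point at 51% of that stretch is not the path's end: its energy stands 44.6 kcal/mol above the minimum at the product end of the path. The step comes with a reaction energy of -51.9 kcal/mol at B3LYP-D3(BJ)/def2-SVP in the gas phase, in electronic energy, between the minima at the two ends of the path.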